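Let us start with what is drawn. The diene `[CH2:5]=[CH:8]/[CH:7]=[CH:6]/OC` carries a methoxy group on C6, one of its two termini, while the other terminus, C5, is a plain methylene end. The partner `[CH2:4]=[CH2:3]` has only hydrogens on C3 and C4. To reach `CO[C@@H:6]1[CH:7]=[CH:8][CH2:5][CH2:4][CH2:3]1`, C5-C4 forms and C6-C3 forms, so the six reacting atoms close a ring. On paper C5-C8 drops to a single bond, C7-C6 drops to a single bond, C4-C3 drops to a single bond, and C8-C7 rises to a double bond.

What would we guess from that alone? The forecaster reasoned that the methoxy group acts as a donor on the diene. It thought that ethylene offers a weak electronic match, so the barrier should stay close to that of the unsubstituted parent and be lowered only slightly by the donor. For the reaction energy the forecaster argued that two pi bonds are traded for two sigma bonds. It expected some loss of conjugation in the diene and with the alkoxy group, yet a strongly negative value.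

Now we need an energy, and with it a convention: what follows is electronic energy at ωB97M-V/def2-TZVP on geometries from B3LYP-D3(BJ)/def2-SVP in the gas phase wherever nothing else is named, with each barrier counted from the separated molecules. For the climb to the saddle point the calculation gives a 23.5 kcal/mol barrier in electronic energy above the separated molecules at ωB97M-V/def2-TZVP//B3LYP-D3(BJ)/def2-SVP in the gas phase. On the height of that climb, the blind forecast of 22.0 kcal/mol for the barrier in electronic energy above the separated molecules at ωB97M-V/def2-TZVP//B3LYP-D3(BJ)/def2-SVP in the gas phase came out 1.5 kcal/mol too low, which counts as a hit. Across the whole step the calculation gives a reaction energy of -42.9 kcal/mol in electronic energy between the separate, relaxed molecules of the two sides at ωB97M-V/def2-TZVP//B3LYP-D3(BJ)/def2-SVP in the gas phase. On that quantity, the blind forecast of -41.0 kcal/mol for the reaction energy in electronic energy between the separate, relaxed molecules of the two sides at ωB97M-V/def2-TZVP//B3LYP-D3(BJ)/def2-SVP in the gas phase came out 1.9 kcal/mol too high, which counts as a hit.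

From where else can we count? The two partners form a complex, and from there the calculation gives a 23.0 kcal/mol barrier in electronic energy above the complex of the two partners at ωB97M-V/def2-TZVP//B3LYP-D3(BJ)/def2-SVP in the gas phase.

Then we keep the saddle point as it is and change only the method. The calculations say that on this one geometry the barrier in electronic energy above the separated molecules in the gas phase comes to 17.5 kcal/mol at B3LYP-D3(BJ)/def2-SVP, 22.0 kcal/mol at M06-2X/def2-TZVP, 20.6 kcal/mol at ωB97M-V/def2-SVP, 24.1 kcal/mol at ωB97X-D/def2-TZVP and 23.5 kcal/mol at ωB97M-V/def2-TZVP. Against the geometry's own method we take the shifts one by one. We find that going from B3LYP-D3(BJ)/def2-SVP to ωB97M-V/def2-SVP//B3LYP-D3(BJ)/def2-SVP, in electronic energy in the gas phase, raises the barrier by 3.1 kcal/mol. Next, going from B3LYP-D3(BJ)/def2-SVP to M06-2X/def2-TZVP//B3LYP-D3(BJ)/def2-SVP, in electronic energy in the gas phase, raises the barrier by 4.6 kcal/mol. Finally, going from B3LYP-D3(BJ)/def2-SVP to ωB97X-D/def2-TZVP//B3LYP-D3(BJ)/def2-SVP, in electronic energy in the gas phase, raises the barrier by 6.6 kcal/mol.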